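"What do people mean by the barrier of this step, and how high is it?"

Let us start with the drawing: `O=c1o[cH:2][cH:6][cH:4][cH:1]1.N#Cc1cccc([CH:5]=[CH2:8])c1>>N#Cc1cccc([C@H:5]2[C@@H:1]3C(=O)O[C@@H:2]([CH:6]=[CH:4]3)[CH2:8]2)c1`. On the ring, C1 stands next to the carbonyl carbon and C2 stands next to the ring oxygen, with C4 and C6 between them. On the other partner, C5 carries the aryl ring with its cyano group, and C8 is a methylene end. As drawn, from left to right, this step is a Diels-Alder reaction of a 2-pyrone with an alkene. Two bonds form, C1-C5 and C2-C8. C4-C6 rises to a double bond, while C1-C4, C6-C2 and C5-C8 each drop to a single bond.

What would one expect from these structures alone? The forecaster reasoned that the ring carbonyl would drain density from the diene and that breaking the ring's delocalisation would cost energy. It reasoned that the cyano group would pull density out of the vinyl group too. The forecaster concluded that neither partner would be a good donor, and it expected weak charge-transfer stabilisation. It expected a barrier above that of a simple diene and alkene. For the overall energy, the forecaster reasoned that turning pi bonds into sigma bonds would release a great deal. It expected part of that gain to be surrendered with the ring's delocalisation and the conjugation of the vinyl group with the aryl ring. The forecaster concluded that the step should run downhill on balance.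

Now to the saddle point itself. Barriers are counted from the separated molecules; unless something else is named they are given in electronic energy, in the gas phase, at ωB97M-V/def2-TZVP//B3LYP-D3(BJ)/def2-SVP. The calculation gives a 17.9 kcal/mol barrier in electronic energy above the separated molecules at ωB97M-V/def2-TZVP//B3LYP-D3(BJ)/def2-SVP in the gas phase. The blind forecast of 24.0 kcal/mol for the barrier in electronic energy above the separated molecules at ωB97M-V/def2-TZVP//B3LYP-D3(BJ)/def2-SVP in the gas phase came out 6.1 kcal/mol too high.

The same saddle point also comes with a 25.7 kcal/mol barrier in electronic energy above the complex of the two partners at ωB97M-V/def2-TZVP//B3LYP-D3(BJ)/def2-SVP in the gas phase. Take the two zeros once more, now on the level used for the geometries. Counted from the complex of the two partners the barrier in electronic energy at B3LYP-D3(BJ)/def2-SVP in the gas phase is 9.5 kcal/mol higher than counted from the separated molecules. The depth of the complex is no sharp number here: in a double-zeta basis close partners borrow each other's basis functions, and that lowers both the complex and the transition state by a few kcal/mol against the separated molecules.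

Next, keep the geometries fixed and change only the method behind the energy. The barrier in electronic energy above the separated molecules in the gas phase, always with the saddle point and the minima on both sides as optimised at B3LYP-D3(BJ)/def2-SVP, comes to 13.4 kcal/mol at B3LYP-D3(BJ)/def2-SVP, 17.8 kcal/mol at M06-2X/def2-TZVP, 17.6 kcal/mol at ωB97X-D/6-311+G(d,p), 16.3 kcal/mol at ωB97X-D/def2-SVP and 17.9 kcal/mol at ωB97M-V/def2-TZVP. Set against the first of those values, in electronic energy in the gas phase, the change from B3LYP-D3(BJ)/def2-SVP to M06-2X/def2-TZVP//B3LYP-D3(BJ)/def2-SVP raises the barrier, counted from the separated molecules, by 4.4 kcal/mol. Likewise, in electronic energy in the gas phase, the change from B3LYP-D3(BJ)/def2-SVP to ωB97X-D/6-311+G(d,p)//B3LYP-D3(BJ)/def2-SVP raises the barrier, counted from the separated molecules, by 4.2 kcal/mol. For the remaining pair, in electronic energy in the gas phase, the change from B3LYP-D3(BJ)/def2-SVP to ωB97X-D/def2-SVP//B3LYP-D3(BJ)/def2-SVP raises the barrier, counted from the separated molecules, by 2.9 kcal/mol.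

Last among the settings comes the medium. Going from the gas phase to a conductor-like polarizable continuum model of acetonitrile at B3LYP-D3(BJ)/def2-SVP, in electronic energy, moves the barrier, counted from the separated molecules, by 0.0 kcal/mol, which counts as about the same. Alongside that, going from the gas phase to the SMD (solvation model based on density) continuum model of acetonitrile at B3LYP-D3(BJ)/def2-SVP, in electronic energy, moves the barrier, counted from the separated molecules, by 0.5 kcal/mol, which counts as about the same. For the other solvent, going from the gas phase to a conductor-like polarizable continuum model of toluene at B3LYP-D3(BJ)/def2-SVP, in electronic energy, moves the barrier, counted from the separated molecules, by 0.0 kcal/mol, which counts as about the same. Finally, going from the gas phase to the SMD (solvation model based on density) continuum model of toluene at B3LYP-D3(BJ)/def2-SVP, in electronic energy, moves the barrier, counted from the separated molecules, by 0.1 kcal/mol, which counts as about the same.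

And where does the step lead? The path ends on a -21.3 kcal/mol reaction energy in electronic energy between the minima at the two ends of the path at ωB97M-V/def2-TZVP//B3LYP-D3(BJ)/def2-SVP in the gas phase. The calculation also gives a -13.9 kcal/mol reaction energy in electronic energy between the minima at the two ends of the path at B3LYP-D3(BJ)/def2-SVP in the gas phase. The last value is a -29.0 kcal/mol reaction energy in electronic energy between the separate, relaxed molecules of the two sides at ωB97M-V/def2-TZVP//B3LYP-D3(BJ)/def2-SVP in the gas phase. The blind forecast of -20.0 kcal/mol for the reaction energy in electronic energy between the separate, relaxed molecules of the two sides at ωB97M-V/def2-TZVP//B3LYP-D3(BJ)/def2-SVP in the gas phase came out 9.0 kcal/mol too high.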